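Notes to self on this cycloaddition, starting from the drawings. The first molecule, `CC(=O)/[CH:5]=[N+:6](/C)[O-:9]`, has an acetyl group on C5, a methyl group on N6, a formal positive charge on N6 and a formal negative charge on O9. The second, `C[C:2]#[C:1]Br`, is an alkyne with bromine on C1 and a methyl group on C2. The product is `CC(=O)[C@H:5]1[N:6](C)[O:9][C:2](C)=[C:1]1Br`, a five-membered ring as drawn, with the acetyl-bearing C5 next to the bromine-bearing C1 and with O9 next to the methyl-bearing C2.

Bond bookkeeping from the drawings: two bonds form. C5-C1 forms, and O9-C2 forms. C5-N6 drops to a single bond. The triple bond between the alkyne carbons ends as a double bond inside the product ring, and the formal charges on N6 and O9 are gone in the product. At the saddle point the reacting atoms form a ring of five atoms, and the calculation labels the acetyl carbonyl group s-trans to the reacting C5-N6 double bond.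

The structures of the saddle point and of the minima on both sides were optimised at B3LYP-D3(BJ)/def2-SVP; every other level below is a single-point energy on those structures. Questions to keep open while reading on: how high is the barrier at the geometry's own level, what does each other level give for it, and which way does each shift go?

Convention for the energies: what follows is electronic energy at B3LYP-D3(BJ)/def2-SVP in the gas phase wherever nothing else is named, with each barrier counted from the separated molecules. At the geometry's own level the optimised structures give a barrier in electronic energy above the separated molecules at B3LYP-D3(BJ)/def2-SVP in the gas phase that comes to 8.4 kcal/mol. The matching energy of the whole step is a -51.1 kcal/mol reaction energy in electronic energy between the separate, relaxed molecules of the two sides at B3LYP-D3(BJ)/def2-SVP in the gas phase.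

Now the other levels, one name at a time. With the basis set kept, the single points yield a barrier in electronic energy above the separated molecules at ωB97X-D/def2-SVP//B3LYP-D3(BJ)/def2-SVP in the gas phase that comes to 11.7 kcal/mol. As for the shift, in electronic energy in the gas phase, the change from B3LYP-D3(BJ)/def2-SVP to ωB97X-D/def2-SVP//B3LYP-D3(BJ)/def2-SVP raises the barrier, counted from the separated molecules, by 3.3 kcal/mol. For product against reactants this level has a -56.5 kcal/mol reaction energy in electronic energy between the separate, relaxed molecules of the two sides at ωB97X-D/def2-SVP//B3LYP-D3(BJ)/def2-SVP in the gas phase.

Next basis set, same family name: the computed value is a barrier in electronic energy above the separated molecules at ωB97X-D/def2-TZVP//B3LYP-D3(BJ)/def2-SVP in the gas phase that comes to 15.8 kcal/mol. Against the starting level, in electronic energy in the gas phase, the change from B3LYP-D3(BJ)/def2-SVP to ωB97X-D/def2-TZVP//B3LYP-D3(BJ)/def2-SVP raises the barrier, counted from the separated molecules, by 7.4 kcal/mol. The step itself comes out with a -50.8 kcal/mol reaction energy in electronic energy between the separate, relaxed molecules of the two sides at ωB97X-D/def2-TZVP//B3LYP-D3(BJ)/def2-SVP in the gas phase.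

Remaining level: here I find a barrier in electronic energy above the separated molecules at ωB97M-V/def2-TZVP//B3LYP-D3(BJ)/def2-SVP in the gas phase that comes to 12.3 kcal/mol. The step as a whole has a -54.8 kcal/mol reaction energy in electronic energy between the separate, relaxed molecules of the two sides at ωB97M-V/def2-TZVP//B3LYP-D3(BJ)/def2-SVP in the gas phase. For the shift, in electronic energy in the gas phase, the change from B3LYP-D3(BJ)/def2-SVP to ωB97M-V/def2-TZVP//B3LYP-D3(BJ)/def2-SVP raises the barrier, counted from the separated molecules, by 3.8 kcal/mol.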